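`[F:4][C:6][F:2].CC(C)(c1ccc([N+](=O)[O-])cc1)[C:8]#[CH:3]>>CC(C)(c1ccc([N+](=O)[O-])cc1)[C:8]1=[CH:3][C:6]1([F:4])[F:2]`

`[F:4][C:6][F:2].CC(C)(c1cccc(F)c1)[C:8]#[CH:3]>>CC(C)(c1cccc(F)c1)[C:8]1=[CH:3][C:6]1([F:4])[F:2]`

Read from left to right, both reactions drawn here are of one class: each is an addition of a singlet carbene to an alkyne (a cyclopropene forms).

One substituent on the benzene ring separates the two alkynes: the 4-nitrophenyl member has a nitro group para to the side chain, and the 3-fluorophenyl member has a fluorine meta to it. Everything else on the bench drawing is shared. The partner in both reactions is difluorocarbene, a single carbon, C6, bearing the two fluorines F4 and F2 and nothing else. The alkyne in both is a terminal one: C3 carries the hydrogen, and C8 carries a saturated carbon with two methyl groups and the benzene ring.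

In both members, the carbene carbon adds across the triple bond. Two bonds form, C6-C3 and C6-C8, and no bond drawn in the starting materials breaks. C3-C8 drops to a double bond.

The changed group stands on the ring. That ring is attached to the saturated carbon next to C8, so the nitro group or the fluorine sits further off, on neither a reacting atom nor a neighbour of one.

Each product is a cyclopropene, a three-membered ring of C3, C6 and C8. C6 is the ring's difluorinated carbon, C3 keeps its hydrogen, and C8 holds the side chain with its substituted benzene ring.

A gap is called only where it is larger than 1.0 kcal/mol; the two barriers have the same kind of zero: the separated molecules; the level and the medium stay the same throughout: B3LYP-D3(BJ)/def2-SVP, in the gas phase; no structure is optimised anew for the other kind of energy: geometries and harmonic frequencies are those of B3LYP-D3(BJ)/def2-SVP; for the free energies every molecule counts as an ideal gas at 1 atm and 298.15 K; two freely moving molecules have become one body at the saddle point, which trades translation and rotation for vibration, and the free energy counts this trade where the electronic energy does not.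

The 4-nitrophenyl member's barrier stands at 4.1 kcal/mol and the 3-fluorophenyl member's at 5.7 kcal/mol in electronic energy; the gap is 1.6 kcal/mol, and the lower barrier is the 4-nitrophenyl member's.

In free energy the calculation gives 16.3 kcal/mol for the 4-nitrophenyl member and 17.5 kcal/mol for the 3-fluorophenyl member; the 4-nitrophenyl member's is the lower by 1.2 kcal/mol.

Going from electronic energy to free energy, the barrier of the 4-nitrophenyl member moves by +12.2 kcal/mol, that of the 3-fluorophenyl member by +11.8 kcal/mol: the gap (the 3-fluorophenyl member's barrier less the 4-nitrophenyl member's) goes from +1.6 kcal/mol to +1.2 kcal/mol and so moves by 0.4 kcal/mol.

Across 79 counted pairs of 36 reactions in this class, a gap moves by 0.2 kcal/mol in the median where a barrier moves by 11.8 kcal/mol (sizes alone), and by 0.5 kcal/mol or less in eight pairs of ten; of the 33 pairs whose gap is called in electronic energy, the order in free energy is the same in 30, the reverse in none and too close to call in 3; the count takes in this pair too.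

Should a further pair of this class come up, the gap in free energy is estimated as the gap in electronic energy, plus or minus 0.5 kcal/mol in eight cases of ten; a single barrier is another matter: its median move, 11.8 kcal/mol, is at least twice the gap's, 0.2 kcal/mol; these numbers are on the change of the kind of energy alone, not on how true the harmonic treatment is.

For this pair the gap's move is 0.4 kcal/mol: within the 0.5 kcal/mol that covers eight cases of ten; the 4-nitrophenyl member has the lower barrier in electronic energy and in free energy alike: the order holds.

How often such an estimate holds was counted on some computed cases of the class; for further cases it may hold less often.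

Outside that comparison, on the same geometries, the more reliable ωB97M-V/def2-TZVP gives electronic barriers of 11.4 kcal/mol for the 4-nitrophenyl member and 12.3 kcal/mol for the 3-fluorophenyl member.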